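The bonds to settle in `CO/[C:8]([C:3](C)=[O:7])=[C:5](\C)[CH3:6]>>CO/[C:8](=[C:3](\C)[OH:7])[C:5](C)=[CH2:6]` are H6-O7, which forms, and H6-C6, which breaks. As drawn, from left to right, this step is a [1,5] sigmatropic shift of hydrogen from a methyl group, cis to the carbonyl group, to the oxygen of an enone or enal, giving a dienol. In the reactant `CO[C:8]([C:3](C)=[O:7])=[C:5](C)[CH3:6]`, C8 carries the methoxy group and is joined to the carbonyl carbon C3, which bears a methyl group and the oxygen O7. C8 is doubly bonded to C5, and C5 carries two methyl groups, one of them C6. H6 leaves C6 and arrives at O7, at the far end of the chain C6, C5, C8, C3, O7. The drawn bonds along that chain change with it. C6-C5 rises to a double bond and C5-C8 drops to a single bond. C8-C3 rises to a double bond, and C3-O7 drops to a single bond. The product `[CH2:6]=[C:5](C)/[C:8](OC)=[C:3](/C)[OH:7]` therefore has a hydroxyl group on C3 and a methylene end at C6.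

The saddle point and the minima on both sides were optimised at B3LYP-D3(BJ)/def2-SVP, and the other two levels are single points on those structures. How high is the barrier at each level, and what separates the two ends of the step? What follows is electronic energy at B3LYP-D3(BJ)/def2-SVP in the gas phase wherever nothing else is named, with each barrier counted from the reactant at its lowest located minimum. The calculation gives a barrier of 28.5 kcal/mol in electronic energy above the reactant at its lowest located minimum at B3LYP-D3(BJ)/def2-SVP in the gas phase. Single points with the triple-zeta basis set def2-TZVP yield a barrier of 29.6 kcal/mol in electronic energy above the reactant at its lowest located minimum at B3LYP-D3(BJ)/def2-TZVP//B3LYP-D3(BJ)/def2-SVP in the gas phase. The remaining level in the series returns a barrier of 32.0 kcal/mol in electronic energy above the reactant at its lowest located minimum at ωB97X-D/6-311+G(d,p)//B3LYP-D3(BJ)/def2-SVP in the gas phase.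

Now the two ends of the step, the enone and the dienol. The level of the geometries yields a reaction energy in electronic energy between the separate, relaxed molecules of the two sides at B3LYP-D3(BJ)/def2-SVP in the gas phase that comes to 12.7 kcal/mol. Next in the series stands a reaction energy in electronic energy between the separate, relaxed molecules of the two sides at B3LYP-D3(BJ)/def2-TZVP//B3LYP-D3(BJ)/def2-SVP in the gas phase that comes to 11.8 kcal/mol. The series closes with a reaction energy in electronic energy between the separate, relaxed molecules of the two sides at ωB97X-D/6-311+G(d,p)//B3LYP-D3(BJ)/def2-SVP in the gas phase that comes to 12.7 kcal/mol.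

What remains is the size of each shift against the level of the geometries. In electronic energy in the gas phase, the change from B3LYP-D3(BJ)/def2-SVP to B3LYP-D3(BJ)/def2-TZVP//B3LYP-D3(BJ)/def2-SVP raises the barrier, counted from the reactant at its lowest located minimum, by 1.1 kcal/mol. For the remaining level of the series, in electronic energy in the gas phase, the change from B3LYP-D3(BJ)/def2-SVP to ωB97X-D/6-311+G(d,p)//B3LYP-D3(BJ)/def2-SVP raises the barrier, counted from the reactant at its lowest located minimum, by 3.5 kcal/mol.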